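Student: How close can someone come to the barrier and the saddle-point geometry of this cycloaddition with nothing but the drawn structures?

Let us begin with what the forecaster had in hand. It saw the two reactants and the product, the list of bonds that change, the level of theory and the medium, and the questions to be answered. It saw no energy, no length and no bond order from the calculation. The reaction itself is `CC[c:2]1o[cH:9][cH:1][cH:7]1.O=C[C:8](F)=[CH2:3]>>CC[C@:2]12O[C@H:9]([CH:1]=[CH:7]1)[C@:8](F)(C=O)[CH2:3]2`. To fix the names, partner A is `CC[c:2]1[cH:7][cH:1][cH:9]o1`, which bears C1, C2, C7 and C9, and partner B is `[CH2:3]=[C:8](F)C=O`, which bears C3 and C8. As drawn, C2 carries the ethyl group and sits next to the ring oxygen, and C9 is the ring carbon on the other side of that oxygen. C8 carries the fluorine and the aldehyde group, and C3 is a methylene end. Two new bonds are needed, C2-C3 forms and C9-C8 forms, and the product is a bicycle with an oxygen bridge.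

Now the reasoning. The forecaster reasoned that the ethyl group would help the furan ring react, and that the aldehyde group and the fluorine should make the alkene a willing partner. It expected a price for giving up the cyclic conjugation of the furan ring, and it thought that the carbonyl group would pay part of it back. It also argued that this pairing of ends should not join the largest orbital coefficients of the two molecules, so the barrier should come out somewhat raised. The forecaster judged that the energy released would be small, so the saddle point should lie neither near the reactants nor near the product. On the lengths, the forecaster thought that the methylene end would be the most electrophilic atom, so the bond to it should be slightly shorter. It expected the bond to the fluorinated carbon to be the longer one of the two.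

Then comes the calculation, geometry ahead of energy. The reacting atoms form a ring of six atoms at the saddle point, in the endo arrangement, with the aldehyde carbonyl group s-cis to the reacting C3-C8 double bond. The optimised structure has C2-C3 measuring 1.90 Å at the transition state. For this bond, the forecast of 2.22 Å for C2-C3 came out 0.32 Å too long. The other new bond is found with C9-C8 measuring 2.43 Å. The forecast of 2.36 Å for C9-C8 came out 0.07 Å too short, which counts as a hit.

How far have the two bonds come at that point? A word on terms: by bond order is meant the Wiberg bond order in the IAO basis, by charge the IAO charge, at B3LYP-D3(BJ)/def2-SVP. On that scale C2-C3 has made 60% of its change in bond order at the transition state, while C9-C8 has made 27% of its change in bond order. Computed over both, on average the two forming bonds stand at 44% of their change in bond order. As to where the saddle point lies on the path, the blind forecast that the transition state would be central holds: the saddle point is central.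

What remains is the height. The convention is this: barriers are counted from the separated molecules; unless something else is named they are given in electronic energy, in the gas phase, at ωB97M-V/def2-TZVP//B3LYP-D3(BJ)/def2-SVP. The geometry level by itself yields a 13.8 kcal/mol barrier in electronic energy above the separated molecules at B3LYP-D3(BJ)/def2-SVP in the gas phase. With the single-point energy on that geometry the calculation arrives at an 18.3 kcal/mol barrier in electronic energy above the separated molecules at ωB97M-V/def2-TZVP//B3LYP-D3(BJ)/def2-SVP in the gas phase. Concerning this height, the blind forecast of 17.5 kcal/mol for the barrier in electronic energy above the separated molecules at ωB97M-V/def2-TZVP//B3LYP-D3(BJ)/def2-SVP in the gas phase came out 0.8 kcal/mol too low, which counts as a hit.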